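`C[C:9](C#N)=[N+:7]=[N-:5].C[C:4](C)=[N:8]C(F)(F)F`

A methyl group and a cyano group sit on C9, the carbon end of the diazo compound `C[C:9](C#N)=[N+:7]=[N-:5]`, whose chain runs on through N7, with a formal positive charge, to N5, with a formal negative charge. The partner `C[C:4](C)=[N:8]C(F)(F)F` is an imine: two methyl groups sit on its carbon C4, and a trifluoromethyl group sits on its nitrogen N8. The whole step as drawn is `C[C:9](C#N)=[N+:7]=[N-:5].C[C:4](C)=[N:8]C(F)(F)F>>C[C@@:9]1(C#N)[N:7]=[N:5][N:8](C(F)(F)F)[C:4]1(C)C`. As drawn, from left to right, this step is a 1,3-dipolar cycloaddition of a diazo compound to an imine. The right side holds one neutral molecule, `C[C@@:9]1(C#N)[N:7]=[N:5][N:8](C(F)(F)F)[C:4]1(C)C`, with a ring of five atoms in the sequence C9, N7, N5, N8, C4. Two bonds are new on that side: C9-C4 joins carbon to carbon, and N5-N8 joins nitrogen to nitrogen, which links the two ends of the diazo unit to the two ends of the imine. Neither C9 nor C4 carries a hydrogen atom, and the ring holds three adjacent nitrogen atoms. C9-N7 drops to a single bond, and C4-N8 drops to a single bond. The formal charges on N7 and N5 are gone from the drawing of the product. C9 is a stereocentre on the right side, drawn with one configuration, whereas C4, with its two methyl groups, is none. The level is B3LYP-D3(BJ)/def2-SVP in the gas phase, for geometries and harmonic frequencies too; in this class two molecules become one; for both reaction energies the reactant side's energy is taken off the product side's: a difference between the separate, relaxed molecules of the two sides; 298.15 K, every species an ideal gas at 1 atm. This step's reaction energy is -15.7 kcal/mol in electronic energy and 4.1 kcal/mol in free energy: a correction of +19.8 kcal/mol. Two molecules end as one, so free motion has turned into vibration: the entropy term alone comes to +17.1 kcal/mol; the rest of the correction, +2.7 kcal/mol, is zero-point energy and thermal enthalpy. Over 22,021 computed steps of every class in which two molecules become one (up to 28 non-hydrogen atoms), the correction has a median of +18.1 kcal/mol, and four in five lie between +16.1 kcal/mol and +19.7 kcal/mol; so a step of no known class is estimated by its electronic reaction energy plus 18.1 kcal/mol, with 2.0 kcal/mol as the margin. The margin is too narrow for some kinds of joining, though, whose correction is only about 15 kcal/mol. +18.6 kcal/mol is the median correction of 68 counted steps of this one class; four in five of them lie from +17.5 kcal/mol to +19.5 kcal/mol; the step told here stands over that range. The class's rule gives a further step's reaction energy in free energy as its electronic reaction energy plus 18.6 kcal/mol, give or take 1.1 kcal/mol (how far that range reaches from its median); neither margin says how accurate a reaction energy is at this level: each measures the spread of the correction. This step by the coarser rule: 2.4 kcal/mol, against 4.1 kcal/mol from the calculation, a gap of 1.7 kcal/mol, inside that rule's margin of 2.0 kcal/mol. With the class's median instead, -15.7 kcal/mol plus 18.6 kcal/mol makes 2.9 kcal/mol, 1.2 kcal/mol away from the computed 4.1 kcal/mol, outside the class's margin of 1.1 kcal/mol; here the class's rule comes nearer.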